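`O=C(C(F)(F)F)/[CH:3]=[S+:2]/[O-:5].CCOC[C:9]#[CH:7]`

Let us start with the ring of five reacting atoms: C3, S2 and O5 belong to one partner, C7 and C9 to the other. We put the reaction on the board as drawn: `O=C(C(F)(F)F)/[CH:3]=[S+:2]/[O-:5].CCOC[C:9]#[CH:7]>>CCOC[C:9]1=[CH:7][C@H:3](C(=O)C(F)(F)F)[S:2][O:5]1`. The step drawn here, read from left to right, is a 1,3-dipolar cycloaddition of a sulfine (a thiocarbonyl oxide) to an alkyne. This sulfine has two forms, and this step starts from the one with the larger group on carbon across from the oxygen; its barrier and reaction energy count from that form alone.

Now we read the two sides atom by atom. In `O=C(/[CH:3]=[S+:2]/[O-:5])C(F)(F)F`, C3 carries one hydrogen and a carbonyl group, and that carbonyl carbon bears the trifluoromethyl group. C3 is double-bonded to S2, S2 has a formal plus charge, and O5 on S2 has a formal minus charge. In `[CH:7]#[C:9]COCC`, C7 is the terminal alkyne carbon with its hydrogen, and C9 is joined to C7 by a triple bond and carries the ethoxymethyl group. That group is a methylene carbon joined to an ether oxygen, which holds an ethyl group. Two bonds form on the way to the right side: C3-C7 and O5-C9. In the product `CCOC[C:9]1=[CH:7][C@H:3](C(=O)C(F)(F)F)[S:2][O:5]1`, C3-S2 drops to a single bond, and C7-C9 is drawn as a double bond. The atoms C3, S2, O5, C9 and C7 stand in one ring there, with the carbonyl group on C3 and the ethoxymethyl group on C9.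

Two conventions go on the board next. The setting, unless another is named: electronic energy, B3LYP-D3(BJ)/def2-SVP, the gas phase, with a barrier measured from the complex of the two partners. The bond orders are of Wiberg's kind, in the IAO basis.

Where does the transition state lie? 39% of the stretch of the path in which the bonds change lies before the transition state. We turn to the atoms of the two new bonds, C3 with C7 and O5 with C9. The point at 39% of the stretch of the path in which the bonds change has an electronic energy at B3LYP-D3(BJ)/def2-SVP in the gas phase of 17.2 kcal/mol above the complex of the two partners, with 2.17 Å for C3-C7 (bond order 0.36), 2.17 Å for O5-C9 (0.29).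

How high is the barrier? The calculation gives a barrier that comes to 17.2 kcal/mol in electronic energy above the complex of the two partners at B3LYP-D3(BJ)/def2-SVP in the gas phase. Beside it stands a barrier that comes to 24.4 kcal/mol in electronic energy above the complex of the two partners at ωB97M-V/def2-TZVP//B3LYP-D3(BJ)/def2-SVP in the gas phase.

How far have the two forming bonds come at the transition state? Early or late is judged here by the bond orders: on average the two forming bonds have come 31% of their way at the transition state (early under 40%, late over 60%), which makes it early; the place on the way, in per cent of the stretch, is a second measure. The path has a single stage. The shape of the ring of reacting atoms at the transition state is s-cis: the non-reacting carbonyl group on C3 has its oxygen on the same side of its bond to C3 as the double bond C3-S2.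

Next we look at the same atoms once more: C3 and C7, O5 and C9. The point at 76% of the stretch of the path in which the bonds change has an electronic energy at B3LYP-D3(BJ)/def2-SVP in the gas phase of 10.7 kcal/mol below the complex of the two partners, with 1.74 Å for C3-C7 (bond order 0.87), 1.75 Å for O5-C9 (0.78). From the point at 76% of that stretch the energy has 46.2 kcal/mol yet to fall to the minimum at the product end of the path. The step has a reaction energy that comes to -56.9 kcal/mol in electronic energy between the minima at the two ends of the path at B3LYP-D3(BJ)/def2-SVP in the gas phase. The def2-SVP basis is too small for the bonds of oxidised sulfur. With the geometries unchanged, a better level, ωB97M-V/def2-TZVP, gives this step a reaction energy of -50.1 kcal/mol.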